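`C=C/[CH:2]=[N+:9](/C)[O-:5].C[C:6](C)=[CH:1]C(=O)C(F)(F)F`

Five atoms make up the ring in which the bonds change: C2, N9 and O5 from one molecule, C6 and C1 from the other. Drawn with labels on those atoms, the reaction is `C=C/[CH:2]=[N+:9](/C)[O-:5].C[C:6](C)=[CH:1]C(=O)C(F)(F)F>>C=C[C@@H:2]1[N:9](C)[O:5][C:6](C)(C)[C@@H:1]1C(=O)C(F)(F)F`. The step drawn here, read from left to right, is a 1,3-dipolar cycloaddition of a nitrone to an alkene.

In `C=C/[CH:2]=[N+:9](/C)[O-:5]`, C2 carries a vinyl group and is joined by a double bond to N9. N9 bears a methyl group and O5, and the drawing gives N9 a formal positive charge and O5 a formal negative charge. In `C[C:6](C)=[CH:1]C(=O)C(F)(F)F`, C6 carries two methyl groups and is joined by a double bond to C1, and C1 carries the trifluoroacetyl group. In the product `C=C[C@@H:2]1[N:9](C)[O:5][C:6](C)(C)[C@@H:1]1C(=O)C(F)(F)F`, the ring runs C2, N9, O5, C6, C1 and back to C2. On that ring, C2 keeps the vinyl group, N9 the methyl group, C6 its two methyl groups and C1 the trifluoroacetyl group. Two bonds form, C2-C1 and O5-C6. C2-N9 drops to a single bond, as does C1-C6. The transition state in question is exo, with the trifluoroacetyl group as the reference group, and s-cis at the carbonyl group on C1.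

The drawings say which bonds change. They leave open how high the path climbs and how the two new bonds divide it between them.

Throughout, the level is B3LYP-D3(BJ)/def2-SVP in the gas phase, the energies are given in electronic energy and a barrier is counted from the complex of the two partners, unless something else is named. Likewise, bond orders are Wiberg bond orders in the IAO basis and charges are IAO charges. Look at C2 and C1, and at O5 and C6. At 1% of the stretch of the path in which the bonds change, the electronic energy at B3LYP-D3(BJ)/def2-SVP in the gas phase is 4.1 kcal/mol above the complex of the two partners, with C2-C1 at 3.05 Å (bond order 0.02), O5-C6 at 2.46 Å (0.08).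

Where does the transition state lie? The transition state is reached at 56% of the stretch of the path in which the bonds change. The two forming bonds have made 46% of their change in bond order at the transition state, on average: by that measure (under 40% early, over 60% late) it is central; where it lies on the way, in per cent of the stretch, is another measure. The climb to the transition state comes out as a barrier of 15.5 kcal/mol at B3LYP-D3(BJ)/def2-SVP in the gas phase, in electronic energy, above the complex of the two partners. Beside it stands a barrier of 15.7 kcal/mol at ωB97M-V/def2-TZVP//B3LYP-D3(BJ)/def2-SVP in the gas phase, in electronic energy, above the complex of the two partners.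

Do C2-C1 and O5-C6 change together, or one after the other? Along the path C2-C1 lags behind O5-C6. O5-C6 has made half of its change by 47% of the stretch of the path in which the bonds change, while C2-C1 has made half of its change by 73% of that stretch.

The atoms to look at next are again C2, C1, O5 and C6. At 75% of the stretch of the path in which the bonds change, the electronic energy at B3LYP-D3(BJ)/def2-SVP in the gas phase is 12.6 kcal/mol above the complex of the two partners, with C2-C1 at 2.13 Å (bond order 0.48), O5-C6 at 1.56 Å (0.78). At 75% of that stretch the path is not yet at its end: the energy there lies 16.4 kcal/mol above the minimum at the product end of the path. The calculation assigns the step a -3.8 kcal/mol reaction energy at B3LYP-D3(BJ)/def2-SVP in the gas phase, in electronic energy, between the minima at the two ends of the path.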